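`N#C[C:4]1=[C:5](C#N)[C@:11]2(c3cc(F)cc(F)c3)[CH:7]=[CH:1][C@H:2]1[CH2:10][CH2:3]2`

Let us look at what the drawing puts on the reacting atoms. C11 carries the difluorophenyl group, and C2, at the other end of the ring system, carries a hydrogen. C11 is joined to C5, C7 and C3, while C2 is joined to C4, C1 and C10. C4 and C5 each bear a cyano group and share a double bond. C1 and C7 bear hydrogens and share the other double bond. Between C11 and C2 runs a bridge of two methylene carbons, C3 and C10, with nothing on them but hydrogen. We write the step on the board: `N#C[C:4]1=[C:5](C#N)[C@:11]2(c3cc(F)cc(F)c3)[CH:7]=[CH:1][C@H:2]1[CH2:10][CH2:3]2>>N#C[c:4]1[c:5](C#N)[c:11](-c2cc(F)cc(F)c2)[cH:7][cH:1][cH:2]1.[CH2:10]=[CH2:3]`.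

The step drawn here, read from left to right, is a retro-Diels-Alder loss of an alkene from a bicyclooctadiene to an arene.

Reading the two sides against each other, we see two bonds break, C11-C3 and C2-C10. C10-C3 rises to a double bond, and those two carbons leave as ethylene. The six carbons C4, C5, C11, C7, C1 and C2 stay behind as a benzene ring, the ring of `N#Cc1cccc(-c2cc(F)cc(F)c2)c1C#N`.

What would a chemist say with only these structures in hand? The forecaster reasoned that the cyano groups should make the bridged ring easier to cleave. It reasoned that the aryl and cyano groups should also bring the barrier below that of the unsubstituted parent. The forecaster expected the new benzene ring to be the main driving force. Trading two strong single bonds for one pi bond in ethylene would partly offset that gain, and unstabilised ethylene would hold the energy release back too. The forecaster concluded that the reaction should run downhill in electronic energy.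

Now we turn to the calculation. Before any energy goes on the board, energies are given in electronic energy at ωB97M-V/def2-TZVP//B3LYP-D3(BJ)/def2-SVP in the gas phase, unless something else is named, and a barrier is counted from the reactant at its lowest located minimum. For the climb to the saddle point, the calculation gives a 36.7 kcal/mol barrier in electronic energy above the reactant at its lowest located minimum at ωB97M-V/def2-TZVP//B3LYP-D3(BJ)/def2-SVP in the gas phase. The blind forecast of 36.0 kcal/mol for the barrier in electronic energy above the reactant at its lowest located minimum at ωB97M-V/def2-TZVP//B3LYP-D3(BJ)/def2-SVP in the gas phase lies 0.7 kcal/mol under the calculated value and counts as a hit.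

What if we count from the end of the path itself? Then we have a 36.7 kcal/mol barrier in electronic energy above the minimum at the reactant end of the path at ωB97M-V/def2-TZVP//B3LYP-D3(BJ)/def2-SVP in the gas phase.

Next we keep the structures and change the level. With the saddle point and the minima on both sides kept as optimised at B3LYP-D3(BJ)/def2-SVP, the barrier in electronic energy above the reactant at its lowest located minimum in the gas phase comes to 30.1 kcal/mol at B3LYP-D3(BJ)/def2-SVP, 30.5 kcal/mol at B3LYP/6-31G(d), 35.2 kcal/mol at M06-2X/6-31G(d), 36.1 kcal/mol at PBE0-D3(BJ)/def2-SVP and 36.7 kcal/mol at ωB97M-V/def2-TZVP. We take the shifts one at a time. Set against B3LYP-D3(BJ)/def2-SVP, B3LYP/6-31G(d)//B3LYP-D3(BJ)/def2-SVP moves the barrier, counted from the reactant at its lowest located minimum, by 0.4 kcal/mol, which counts as about the same, both in electronic energy in the gas phase. On the next line, set against B3LYP-D3(BJ)/def2-SVP, M06-2X/6-31G(d)//B3LYP-D3(BJ)/def2-SVP raises the barrier, counted from the reactant at its lowest located minimum, by 5.1 kcal/mol, both in electronic energy in the gas phase. The line below it has a shift of its own: set against B3LYP-D3(BJ)/def2-SVP, PBE0-D3(BJ)/def2-SVP//B3LYP-D3(BJ)/def2-SVP raises the barrier, counted from the reactant at its lowest located minimum, by 6.1 kcal/mol, both in electronic energy in the gas phase.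

We add the solvents last, acetonitrile and then toluene. Going from the gas phase to a conductor-like polarizable continuum model of acetonitrile at B3LYP-D3(BJ)/def2-SVP, in electronic energy, moves the barrier, counted from the reactant at its lowest located minimum, by 0.5 kcal/mol, which counts as about the same, and going from the gas phase to the SMD (solvation model based on density) continuum model of acetonitrile at B3LYP-D3(BJ)/def2-SVP, in electronic energy, moves the barrier, counted from the reactant at its lowest located minimum, by 0.1 kcal/mol, which counts as about the same. Going from the gas phase to a conductor-like polarizable continuum model of toluene at B3LYP-D3(BJ)/def2-SVP, in electronic energy, moves the barrier, counted from the reactant at its lowest located minimum, by 0.3 kcal/mol, which counts as about the same, and going from the gas phase to the SMD (solvation model based on density) continuum model of toluene at B3LYP-D3(BJ)/def2-SVP, in electronic energy, moves the barrier, counted from the reactant at its lowest located minimum, by 0.3 kcal/mol, which counts as about the same.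

Where does the step lead? We find a reaction energy in electronic energy between the separate, relaxed molecules of the two sides at ωB97M-V/def2-TZVP//B3LYP-D3(BJ)/def2-SVP in the gas phase that comes to 3.9 kcal/mol. The blind forecast of -12.0 kcal/mol for the reaction energy in electronic energy between the separate, relaxed molecules of the two sides at ωB97M-V/def2-TZVP//B3LYP-D3(BJ)/def2-SVP in the gas phase lies 15.9 kcal/mol under the calculated value. We also have a reaction energy in electronic energy between the minima at the two ends of the path at ωB97M-V/def2-TZVP//B3LYP-D3(BJ)/def2-SVP in the gas phase that comes to -0.3 kcal/mol. The last line carries a reaction energy in electronic energy between the minima at the two ends of the path at B3LYP-D3(BJ)/def2-SVP in the gas phase that comes to -5.2 kcal/mol.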